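`CC[C:9](C)=[N+:4]=[N-:7].C[C:1]#[CH:2]`

On seeing the two structures, the forecaster thought of a ring closure in which the diazo group adds across the triple bond in a single event. The drawn molecules make the bookkeeping plain: partner A is `CCC(C)=[N+]=[N-]`, which bears N4, N7 and C9, and partner B is `C#CC`, which bears C1 and C2. C9 carries an ethyl and a methyl group, C1 carries a methyl group, and C2 carries only hydrogen. C9-C1 forms and N7-C2 forms, and the product `CC[C@@:9]1(C)[N:4]=[N:7][CH:2]=[C:1]1C` is a five-membered ring in which C9 has become a carbon with four substituents.

The forecaster reasoned that nothing is torn apart in either molecule and that only pi bonds are reshuffled into sigma bonds. It reasoned that such a step should release a great deal of energy, so the saddle point should lie on the reactant side of the path. It pictured both new bonds still long there, with the ring unclosed and the diazo group hardly bent.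

For the lengths, the forecaster argued from the groups around the two contacts. It expected the alkyl groups on C9 and the methyl group on C1 to get in each other's way and to stretch the carbon-carbon contact. The contact between N7 and the unsubstituted C2 was expected to meet no such obstacle. The forecaster thought the diazo carbon would still press the attack, so the carbon-carbon distance should come out the shorter of the two, though only slightly.

For the barrier, the forecaster reasoned that the two alkyl groups on C9 should lift the filled orbital of the dipole and help the reaction. It thought the methyl group on C1 would lift the empty orbital of the alkyne and undo some of that help. With the penalty for bringing alkyl against alkyl, it expected a barrier pushed above that of the unsubstituted parent reaction.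

Now to the optimised saddle point, where the reacting atoms form a ring of five atoms. Its carbon-carbon contact shows C9-C1 at 2.31 Å at the transition state. On that distance, the forecast of 2.28 Å for C9-C1 came out 0.03 Å too short, which counts as a hit. The nitrogen end of the ring has N7-C2 at 2.27 Å. The forecast of 2.42 Å for N7-C2 came out 0.15 Å too long, which counts as a hit.

How far have the two bonds come at this point? A word on definitions is needed here: the bond orders are of Wiberg's kind, in the IAO basis and the charges are IAO charges, at B3LYP-D3(BJ)/def2-SVP. By that measure, C9-C1 has covered 28% of the way to its product bond order at the transition state, and N7-C2 has covered 24% of the way to its product bond order. The calculation adds that on average the two forming bonds stand at 26% of their change in bond order. As to where the saddle point lies on the path, the blind forecast that the transition state would be early holds: the transition state is early.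

The remaining question is the height of the climb. For the energies, the level is ωB97M-V/def2-TZVP//B3LYP-D3(BJ)/def2-SVP in the gas phase and the energies are given in electronic energy, unless something else is named; a barrier is counted from the separated molecules. The computed result for the product side is a reaction energy of -59.8 kcal/mol in electronic energy between the separate, relaxed molecules of the two sides at ωB97M-V/def2-TZVP//B3LYP-D3(BJ)/def2-SVP in the gas phase. Splitting the climb into its parts, the 15.9 kcal/mol of electronic energy to distort partner A, the 10.4 kcal/mol of electronic energy to distort partner B and the electronic interaction energy of -14.3 kcal/mol between them add up to the barrier of 12.0 kcal/mol in electronic energy above the separated molecules at B3LYP-D3(BJ)/def2-SVP in the gas phase. What the two molecules have to get over is a 15.0 kcal/mol barrier in electronic energy above the separated molecules at ωB97M-V/def2-TZVP//B3LYP-D3(BJ)/def2-SVP in the gas phase. Against this figure, the blind forecast of 19.5 kcal/mol for the barrier in electronic energy above the separated molecules at ωB97M-V/def2-TZVP//B3LYP-D3(BJ)/def2-SVP in the gas phase came out 4.5 kcal/mol too high.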